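Bonds to account for in `C/[N:2]=[CH:3]/[CH:1]=[C:6](/c1cccc(F)c1)[O:7][C:9](C)=O>>C[N:2](/[CH:3]=[CH:1]\[C:6](c1cccc(F)c1)=[O:7])[C:9](C)=O`: N2-C9 forms and O7-C9 breaks. As drawn, from left to right, this step is a 1,5-shift of an acyl group from oxygen to nitrogen.

The reactant is an imine and an enol ester in one open chain. Its backbone runs N2, C3, C1, C6, O7, five atoms in a row, with double bonds at N2-C3 and C1-C6 and a single bond at C3-C1 between them. N2 is the imine nitrogen. It carries a methyl group and has no bond to C9 in the reactant. C3 and C1 each carry one hydrogen. C6 carries the meta-fluorophenyl group and O7. O7 is the ester oxygen, single-bonded to C6 and to C9. C9 is the carbonyl carbon of the acetyl group: it keeps its own methyl group and its own carbonyl oxygen through the step, and that oxygen has no label. As drawn, the methyl group on N2 and C1 lie trans across N2-C3, and C3 and O7 lie cis across C1-C6.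

Four further bonds change their order. C3-C1 rises to a double bond. C6-O7 rises to a double bond. N2-C3 drops to a single bond. C1-C6 drops to a single bond.

The product is an open chain again, with an amide at N2, which now bears the methyl group, C9 and C3, and an aryl ketone at C6. Across the new C3-C1 double bond, N2 and C6 lie cis.

The geometries come from B3LYP-D3(BJ)/def2-SVP; the barriers, electronic energies in the gas phase, count from the reactant at its lowest located minimum. The barrier of this step: 7.5 kcal/mol at B3LYP-D3(BJ)/def2-SVP; 10.6 kcal/mol at ωB97M-V/def2-TZVP; the move, +3.1 kcal/mol. In its class, 96 steps computed alike, the same change comes to +2.3 kcal/mol in the median and to between +1.2 kcal/mol and +3.1 kcal/mol in eight of ten: this step lies at the upper edge of that span. What to allow for on a next step of this class computed alike: 1.1 kcal/mol around the barrier at B3LYP-D3(BJ)/def2-SVP with the class's median added, as in eight of ten or more of these steps. This step's own sum, 9.8 kcal/mol, misses its barrier at ωB97M-V/def2-TZVP by 0.8 kcal/mol: within the allowance; taken as it is, the barrier at B3LYP-D3(BJ)/def2-SVP misses that at ωB97M-V/def2-TZVP by 3.1 kcal/mol; this step is itself among the 96 steps counted.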